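`C[C:2]([CH3:7])=[CH:1][C-:5](C)[N+:3]#[C:8]c1ccncc1`

Reading outward from the reacting atoms, C8 carries a pyridine ring, joined through the ring carbon across from the ring nitrogen, and C5 carries a methyl group. C2 carries two methyl groups, and C7 is the carbon of one of them. The reaction as drawn is `C[C:2]([CH3:7])=[CH:1][C-:5](C)[N+:3]#[C:8]c1ccncc1>>C[C:2](=[CH2:7])/[CH:1]=[C:5](C)\[N:3]=[CH:8]\c1ccncc1`. The step drawn here, read from left to right, is a [1,6] shift of hydrogen from a methyl group, cis to the dipole on the far carbon of the vinyl group, to the nitrile carbon of a C-vinyl nitrile ylide, giving a 2-azatriene. The reactant is neutral overall but carries two formal charges: minus on C5 and plus on N3. N3 also has a triple bond to the carbon that bears the pyridine ring. C1 carries one hydrogen and stands between C2 and C5, with its double bond to C2. H7 is one of the three hydrogens on C7. In the step, H7-C7 breaks and H7-C8 forms. C7-C2 rises to a double bond, C1-C5 rises to a double bond, and C2-C1 drops to a single bond. The product has no formal charges: C7 is now a methylene end, C8 bears the former H7, and the triple bond from nitrogen to C8 is now a double bond. On geometries from B3LYP-D3(BJ)/def2-SVP throughout: electronic energies in the gas phase, with barriers from the reactant at its lowest located minimum. Between B3LYP-D3(BJ)/def2-SVP and ωB97M-V/def2-TZVP this step's barrier moves by +2.8 kcal/mol: from 10.6 kcal/mol to 13.4 kcal/mol. Eight of ten of the 166 steps of its class computed alike show a move between +2.0 kcal/mol and +3.6 kcal/mol, with a median of +2.8 kcal/mol: this step lies inside that span. What carries over to a next step computed alike is the barrier at B3LYP-D3(BJ)/def2-SVP plus the class's median, with an allowance of 0.8 kcal/mol, as an estimate of the barrier at ωB97M-V/def2-TZVP: of the steps counted, eight of ten or more bear that out. By themselves this step's two barriers differ by 2.8 kcal/mol; once the median is added the distance is 0.0 kcal/mol (the sum: 13.4 kcal/mol): within the allowance. The 166 steps counted do not include this step.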